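Start with what the drawing alone gives, and ask what it leaves open. `[CH:6]#[N+:1][O-:8]` is the parent nitrile oxide: C6 carries one hydrogen and is joined to N1, and N1 is joined to O8. In `[CH2:4]=[C:3](Br)C(=O)OC` the double bond joins C3 and C4. C3 bears a bromine and the ester group, and C4 is a bare methylene end.

What has to be known first is which end of the dipole meets which alkene carbon. Two ends and two carbons allow two pairings, and each pairing closes a ring of five atoms. The substituted carbon at carbon path, `[CH:6]#[N+:1][O-:8].COC(=O)[C:3](Br)=[CH2:4]>>COC(=O)[C@:3]1(Br)[CH:6]=[N:1][O:8][CH2:4]1`, makes C6-C3 and O8-C4. The substituted carbon at oxygen path, `[CH:6]#[N+:1][O-:8].COC(=O)[C:3](Br)=[CH2:4]>>COC(=O)[C@:3]1(Br)[O:8][N:1]=[CH:6][CH2:4]1`, makes C6-C4 and O8-C3. In both, C3-C4 drops to a single bond and C6-N1 drops to a double bond. In `COC(=O)[C@:3]1(Br)[CH:6]=[N:1][O:8][CH2:4]1` the ring neighbours of C3 are C6 and C4; in `COC(=O)[C@@:3]1(Br)[CH2:4][CH:6]=[N:1][O:8]1` they are O8 and C4. The atoms are the same and two bonds form each time, so the drawing by itself names neither pairing.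

What could be reasoned from the structures alone? The forecaster reasoned that the ester and the bromine would pull density out of the double bond. That should put the largest coefficient of the alkene's empty orbital on C4, and the forecaster mistakenly took the dipole's filled orbital to be largest at C6, though in a nitrile oxide it is largest at the oxygen. On that mistaken premise, orbital matching would call for C6-C4 and would leave O8 to find C3. The forecaster argued that O8 would be the more nucleophilic end, and, mistakenly, that C3 would be the better electrophilic site for it; in fact the ester makes C4 the electrophilic end of the alkene. The forecaster thought that C6 with its hydrogen would have trouble approaching a carbon already bearing two substituents. The small oxygen should sit beside C3 with less trouble. The forecaster expected that the substituted carbon at oxygen path would have the lower barrier. It reasoned that the arguments would reinforce each other, and that the gap would stand clear of the method's noise.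

First the convention: barriers are counted from the separated molecules; unless something else is named they are given in electronic energy, in the gas phase, at ωB97M-V/def2-TZVP//B3LYP-D3(BJ)/def2-SVP. Now the two barriers: the blind forecast that the substituted carbon at oxygen path would have the lower barrier holds: the barrier in electronic energy above the separated molecules at ωB97M-V/def2-TZVP//B3LYP-D3(BJ)/def2-SVP in the gas phase on the substituted carbon at carbon path, 14.5 kcal/mol, is higher than that on the substituted carbon at oxygen path, 12.2 kcal/mol.

On the width of the gap, the barrier in electronic energy above the separated molecules at ωB97M-V/def2-TZVP//B3LYP-D3(BJ)/def2-SVP in the gas phase of the substituted carbon at carbon path lies 2.3 kcal/mol above that of the substituted carbon at oxygen path. The blind forecast of 3.0 kcal/mol for the gap by which the substituted carbon at oxygen path would lie below the other, both barriers taken in electronic energy above the separated molecules at ωB97M-V/def2-TZVP//B3LYP-D3(BJ)/def2-SVP in the gas phase, came out 0.7 kcal/mol too large, which counts as a hit. The substituted carbon at oxygen path is favoured over the substituted carbon at carbon path, of the paths computed.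

A number for the gap still leaves open what the two transition states look like. Both have the reacting atoms in a ring of five atoms, and in both the ester carbonyl group is s-cis to the reacting C3-C4 double bond. What has to be asked next is how much has happened at each of them, and the terms come here: by bond order is meant the Wiberg bond order in the IAO basis, by charge the IAO charge, at B3LYP-D3(BJ)/def2-SVP. The two paths are about the same in the mean share of their change in bond order that the two forming bonds have made, the charge on C6 and the charge on O8, all at the transition state.

Do the two forming bonds keep pace at each saddle point? The synchronicity at the transition state of the substituted carbon at carbon path, 0.98, is larger than that at the transition state of the substituted carbon at oxygen path, 0.62. Which bond runs on where they part? At the transition state of the substituted carbon at oxygen path, C6-C4 is further along than O8-C3. For the other pairing, O8-C4 and C6-C3 are about equally far along at the transition state of the substituted carbon at carbon path.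

How far has each reaction come when it reaches its saddle point? The transition state is early in both paths.

What do the two alkene carbons carry at that point? The substituted carbon at oxygen path shows C4 with a charge of -0.27 e at the transition state of the substituted carbon at oxygen path and C3 with a charge of -0.11 e. The substituted carbon at carbon path shows C4 with a charge of -0.21 e at the transition state of the substituted carbon at carbon path and C3 with a charge of -0.13 e.

What about the two products, each set against the starting molecules? The reaction energy in electronic energy between the separate, relaxed molecules of the two sides at ωB97M-V/def2-TZVP//B3LYP-D3(BJ)/def2-SVP in the gas phase on the substituted carbon at oxygen path, -49.4 kcal/mol, is lower than that on the substituted carbon at carbon path, -46.6 kcal/mol.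

One check is left for a sceptic: the barriers at the level that supplied the geometries. The barrier in electronic energy above the separated molecules at B3LYP-D3(BJ)/def2-SVP in the gas phase on the substituted carbon at oxygen path, 6.9 kcal/mol, is lower than that on the substituted carbon at carbon path, 10.6 kcal/mol.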